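We start with what sits on the reacting atoms in `[N-:4]=[N+:8]=[O:7].CC(=O)N[CH:3]=[CH2:9]>>CC(=O)N[C@@H:3]1[N:4]=[N:8][O:7][CH2:9]1`. C3 carries the nitrogen of an amide group, that nitrogen carries an acetyl group, and C9 is a bare methylene end. In the other molecule, O7 and N4 are the two ends of a chain of three atoms with N8 in the middle; N4 bears the formal negative charge and N8 the formal positive one. Two bonds form, O7-C9 and N4-C3, and the drawn product holds a five-membered ring of C3, N4, N8, O7 and C9, with the amide nitrogen outside it on C3. C9-C3 drops to a single bond, and O7-N8 drops to a single bond. The step drawn here, read from left to right, is a 1,3-dipolar cycloaddition of nitrous oxide to an alkene.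

The saddle point and the minima on both sides are optimised at B3LYP-D3(BJ)/def2-SVP. At that saddle point the reacting atoms form a ring of five atoms. Every other level on our board today is a single point on those structures. Two questions stand open. How high is the saddle point above the separated molecules? And how far do that number and the reaction energy differ from level to level?

Energies are given in electronic energy at B3LYP-D3(BJ)/def2-SVP in the gas phase and a barrier is counted from the separated molecules, unless something else is named. For the climb to the saddle point, the calculation finds a barrier of 28.3 kcal/mol above the separated molecules, in electronic energy at B3LYP-D3(BJ)/def2-SVP in the gas phase. For the step from end to end, we write down a reaction energy of -2.9 kcal/mol between the separate, relaxed molecules of the two sides, in electronic energy at B3LYP-D3(BJ)/def2-SVP in the gas phase.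

Now we change level, and we begin with B3LYP/6-31G(d). The climb comes out as a barrier of 30.5 kcal/mol above the separated molecules, in electronic energy at B3LYP/6-31G(d)//B3LYP-D3(BJ)/def2-SVP in the gas phase. The two ends of the step stand at a reaction energy of -4.5 kcal/mol between the separate, relaxed molecules of the two sides, in electronic energy at B3LYP/6-31G(d)//B3LYP-D3(BJ)/def2-SVP in the gas phase. Set beside our starting point, in electronic energy in the gas phase, the change from B3LYP-D3(BJ)/def2-SVP to B3LYP/6-31G(d)//B3LYP-D3(BJ)/def2-SVP raises the barrier, counted from the separated molecules, by 2.2 kcal/mol.

Next we keep the basis set of the optimisation and change the functional, which brings us to ωB97X-D/def2-SVP. On the same geometries we now have a barrier of 33.1 kcal/mol above the separated molecules, in electronic energy at ωB97X-D/def2-SVP//B3LYP-D3(BJ)/def2-SVP in the gas phase. For the two ends we note a reaction energy of -7.1 kcal/mol between the separate, relaxed molecules of the two sides, in electronic energy at ωB97X-D/def2-SVP//B3LYP-D3(BJ)/def2-SVP in the gas phase. As a shift, in electronic energy in the gas phase, the change from B3LYP-D3(BJ)/def2-SVP to ωB97X-D/def2-SVP//B3LYP-D3(BJ)/def2-SVP raises the barrier, counted from the separated molecules, by 4.8 kcal/mol.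

Then we keep that functional and change the basis set, and the last line on the board is ωB97X-D/def2-TZVP. The saddle point now stands at a barrier of 35.8 kcal/mol above the separated molecules, in electronic energy at ωB97X-D/def2-TZVP//B3LYP-D3(BJ)/def2-SVP in the gas phase. The step from end to end comes to a reaction energy of -3.8 kcal/mol between the separate, relaxed molecules of the two sides, in electronic energy at ωB97X-D/def2-TZVP//B3LYP-D3(BJ)/def2-SVP in the gas phase. Against our starting point, in electronic energy in the gas phase, the change from B3LYP-D3(BJ)/def2-SVP to ωB97X-D/def2-TZVP//B3LYP-D3(BJ)/def2-SVP raises the barrier, counted from the separated molecules, by 7.5 kcal/mol.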